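In `COc1ccc([C:1]2=[CH:2][CH2:7][C:3](=O)[O:8][C@@H:9]2C)cc1>>COc1ccc(/[C:1]([CH:2]=[CH2:7])=[CH:9]/C)cc1.O=[C:3]=[O:8]`, two bonds have to break, C7-C3 and C9-O8, and none has to form between atoms that are unbonded on the left. As drawn, from left to right, this step is a retro-hetero-Diels-Alder loss of carbon dioxide from a 3,6-dihydro-2-pyranone to a diene. The reactant is a cyclic ester whose six-membered ring holds one oxygen atom and five carbon atoms. By label, C3 carries the carbonyl oxygen and is bonded to the ring oxygen O8; O8 is bonded to C9, C9 to C1, C1 by a double bond to C2, C2 to the methylene carbon C7, and C7 back to C3. C1 bears a phenyl ring with a methoxy group para to the point of attachment. C9 bears a methyl group and one hydrogen, and it is the one stereocentre of the reactant, drawn with a defined configuration. Two molecules stand on the right. One is carbon dioxide, built from C3, its carbonyl oxygen and O8, and in it O8-C3 rises to a double bond. The other is an open-chain diene whose four-carbon backbone runs C7, C2, C1, C9. In this diene, C7-C2 rises to a double bond, C1-C9 rises to a double bond, and C2-C1 drops to a single bond. C7 is now a terminal methylene carbon. C9 is an alkene carbon with its hydrogen and methyl group, drawn with the methyl group trans to the aryl ring across C1-C9. The comparison is of electronic energies in the gas phase; by reaction energy is meant the difference between the separate, relaxed molecules of the two sides; both levels are run on one set of geometries, from B3LYP-D3(BJ)/def2-SVP. For this step the calculation gives a reaction energy of 1.5 kcal/mol at B3LYP/def2-SVP and of 6.2 kcal/mol at B3LYP-D3(BJ)/def2-SVP; that is a shift of +4.7 kcal/mol. Among the 492 steps counted for this class, the shift has its median at +4.3 kcal/mol; +3.6 kcal/mol to +5.9 kcal/mol holds eight of ten; this step is among those counted and lies inside that span. As to a further step of the class, its reaction energy at B3LYP/def2-SVP plus 4.3 kcal/mol stands for the one at B3LYP-D3(BJ)/def2-SVP, allowing 1.6 kcal/mol, that span's farthest reach from its median; what the margin covers is the shift's spread among the counted steps, not the error of either level. On this step: 1.5 kcal/mol plus 4.3 kcal/mol gives 5.8 kcal/mol, where B3LYP-D3(BJ)/def2-SVP gives 6.2 kcal/mol; the difference, 0.4 kcal/mol, is inside the margin.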